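`CC(=O)[C:3]#[N+:1][O-:2].O=[N+]([O-])/[CH:5]=[CH:7]/C1CC1`

An acetyl group sits on C3 of the first molecule, `CC(=O)[C:3]#[N+:1][O-:2]`, while a nitro group sits on C5 and a cyclopropyl ring on C7 of the second, `O=[N+]([O-])/[CH:5]=[CH:7]/C1CC1`. Apart from one hydrogen on each of C5 and C7, these three groups are all that lies next to the reacting atoms. The acetyl group joins C3 through its carbonyl carbon, whose other carbon neighbour is a methyl group. C3 begins a three-atom chain that runs through N1 to O2. It has a triple bond to N1, which bears a formal positive charge, and O2, at the end of the chain, bears a formal negative charge. In the second molecule, C5 and C7 are the two carbons of a double bond drawn with E configuration, and the nitro group and the cyclopropyl ring stand on opposite sides of it. In the reaction, two new bonds form, C3-C5 and O2-C7, each joining one end of the three-atom chain to one carbon of the double bond. C5-C7 drops to a single bond, and C3-N1 goes from a triple bond to a double bond as drawn. The product, `CC(=O)[C:3]1=[N:1][O:2][C@@H:7](C2CC2)[C@@H:5]1[N+](=O)[O-]`, holds every atom of the two molecules. Its ring of five atoms runs C3, N1, O2, C7, C5, with oxygen and nitrogen side by side. The acetyl group stays on C3. The nitro group stays on C5, the ring carbon next to C3, and the cyclopropyl ring stays on C7, the ring carbon next to O2. C5 and C7 each keep their hydrogen and are drawn as stereocentres. As drawn, this reaction is a 1,3-dipolar cycloaddition of a nitrile oxide to an alkene; a card of that class is counted over 37 such reactions that we have computed ourselves, each with a path that joins its two ends; all of them pair a nitrile oxide with an (E)-1,2-disubstituted alkene, come from parent structures in which the group on the nitrile oxide's carbon and the (E) group on the beta carbon of the nitroalkene are varied, and have 13 to 16 non-hydrogen atoms in all. Energies are electronic energies at ωB97M-V/def2-TZVP//B3LYP-D3(BJ)/def2-SVP in the gas phase; a barrier counts from the separated molecules. From 8.7 kcal/mol to 14.1 kcal/mol run the middle eight tenths of the card's barriers; the median of all is 11.5 kcal/mol. With each member left out in turn, the median of the others misses its barrier by 1.8 kcal/mol on the mean and comes within two kcal/mol for 65% of them. Made without this reaction, the estimate is 11.5 kcal/mol. Computed for this reaction itself, the barrier is 11.9 kcal/mol. That lies inside the span of the card's middle eight tenths. The estimate missed by 0.4 kcal/mol, too low; that is smaller than the card's mean error of 1.8 kcal/mol. At the saddle point, for C3-C5 the card's middle eight tenths run from 2.10 Å to 2.23 Å, the card's estimate is 2.18 Å, the calculated length 2.19 Å; for O2-C7 the card's middle eight tenths run from 2.22 Å to 2.42 Å, the card's estimate is 2.31 Å, the calculated length 2.25 Å. Judged by how far the bond changes have come, the transition state is early.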